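`C[C:4](=O)[O:5]/[CH:1]=[CH:3]\[C:8](c1cc(F)cc(F)c1)=[O:7]`

C4 is the carbonyl carbon of an acetyl group: it carries a methyl group and its own carbonyl oxygen, and it is attached to O5. O5 sits on C1, a vinylic carbon with one hydrogen. C1 is double-bonded to C3, which also has one hydrogen, and C3 is joined to C8. C8 is a ketone carbon with O7 as its carbonyl oxygen, and its remaining substituent is a phenyl ring with two fluorine atoms, each meta to the ring carbon attached to C8. As drawn, O5 and C8 stand cis across the double bond between C1 and C3. The reactant, with its labels, is `C[C:4](=O)[O:5]/[CH:1]=[CH:3]\[C:8](c1cc(F)cc(F)c1)=[O:7]`.

The acetyl group moves from one oxygen to the other, and the chain between those oxygens rewrites its bonds in the same step: O7-C4 forms and O5-C4 breaks, while C8-C3 rises to a double bond, C3-C1 drops to a single bond, C1-O5 rises to a double bond and O7-C8 drops to a single bond. The whole change reads `C[C:4](=O)[O:5]/[CH:1]=[CH:3]\[C:8](c1cc(F)cc(F)c1)=[O:7]>>C[C:4](=O)[O:7]/[C:8](c1cc(F)cc(F)c1)=[CH:3]\[CH:1]=[O:5]`.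

The product is `C[C:4](=O)[O:7]/[C:8](c1cc(F)cc(F)c1)=[CH:3]\[CH:1]=[O:5]`. The acetyl group, with its methyl group and carbonyl oxygen untouched, now sits on O7. O7 is attached to C8, which keeps the difluorophenyl ring but is now a vinylic carbon. C3 keeps its hydrogen and is the other end of the new carbon-carbon double bond. C1 keeps its hydrogen too and has become the carbon of a formyl group, with O5 as the aldehyde oxygen. As drawn, O7 and C1 stand cis across the double bond between C8 and C3.

A card of this reaction's class is counted over 35 reactions that we have computed ourselves, each with a path that joins its two ends; each is, as drawn, a 1,5-shift of an acyl group between the two oxygens of an enol ester of a 1,3-dicarbonyl compound; all of them start from an enol formate, acetate or other ester formed at the acetyl group of a 1,3-diketone, or an enol acetate formed at the formyl group of a 3-oxoaldehyde, and have 14 to 23 non-hydrogen atoms in all; the same holds of this reaction, which is not one of them. The level is ωB97M-V/def2-TZVP//B3LYP-D3(BJ)/def2-SVP in the gas phase, the energies are electronic, and a barrier counts from the minimum at the reactant end of the path. The card's barriers have a median of 14.5 kcal/mol, which is the card's estimate for this reaction; eight of ten lie between 12.4 kcal/mol and 16.6 kcal/mol. As an estimate for a member left out, the median of the others has a mean absolute error of 1.1 kcal/mol; for 77% of the members it lies within two kcal/mol. Computed for this reaction itself, the barrier is 14.7 kcal/mol. This barrier lies inside the span in which eight of ten of the card's barriers lie. The estimate came out 0.2 kcal/mol too low, a miss smaller than the card's mean error of 1.1 kcal/mol. At the saddle point, for O7-C4 eight of ten of the card's reactions have 1.67 Å to 1.78 Å; their median, the estimate, is 1.75 Å, and the calculation gives 1.77 Å, 0.02 Å from it; for O5-C4 eight of ten of the card's reactions have 1.68 Å to 1.80 Å; their median, the estimate, is 1.76 Å, and the calculation gives 1.78 Å, 0.02 Å from it. By how far its bonds have changed, this is a central transition state.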